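Which bonds have to be made and broken in `C[C:9](=O)[O:2]/[C:5](C)=[CH:8]\[C:7](c1cccc(F)c1)=[O:6]>>C[C:9](=O)[O:6]/[C:7](c1cccc(F)c1)=[CH:8]\[C:5](C)=[O:2]`? O6-C9 has to form and O2-C9 has to break. C9 is the carbonyl carbon of an acetyl group. It keeps its methyl group and its own carbonyl oxygen, and what it exchanges is the oxygen that holds it, O2 for O6.

What lies between those two oxygens? A chain of three carbons links them. O2 sits on C5, C5 is joined to C8, C8 is joined to C7, and C7 carries O6. C5 bears a methyl group, C8 bears one hydrogen, and C7 bears a phenyl ring with fluorine at a meta position.

What has to happen along the chain? In the reactant, C5 and C8 share a double bond, and C7 and O6 share the carbonyl double bond. O2 and C7 stand on the same side of the carbon-carbon double bond. With the acetyl group on O6, the double bonds have to lie elsewhere: C7-C8 rises to a double bond, C5-O2 rises to a double bond, O6-C7 drops to a single bond, and C8-C5 drops to a single bond.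

What does the product look like? C5 is now a ketone carbon with its methyl group, and C7 holds the aryl ring and the acetylated oxygen O6. O6 and C5 stand on the same side of the double bond between C7 and C8. Each side of the reaction thus has one acetyl group, one ketone carbonyl and one carbon-carbon double bond, so the two are isomers that differ in which oxygen holds the acetyl group. The methyl groups, the aryl ring and the fluorine atom take part in none of the bonds that change.

How high is the barrier to this acetyl shift?

No structure was relaxed in a solvent: each number there rests on single points at the gas-phase geometries and is set against the gas phase; energies are electronic, at B3LYP-D3(BJ)/def2-SVP, the barrier counted from the minimum at the reactant end of the path; 0.5 kcal/mol or less counts as about the same. The calculation gives this shift a barrier of 12.0 kcal/mol in the gas phase.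

Acetonitrile raises the barrier by 0.4 kcal/mol in the conductor-like model and leaves it unchanged to the tenth of a kcal/mol in SMD: both count as about the same as in the gas phase. Toluene raises the barrier by 0.2 kcal/mol in the conductor-like model and lowers it by 0.2 kcal/mol in SMD: both count as about the same as in the gas phase. In the conductor-like model the barrier comes out about the same in acetonitrile and in toluene: 0.2 kcal/mol apart.

By charge is meant the IAO charge. The labelled atoms are, as drawn, C9 of the acetyl group, the oxygens O2 and O6, and the chain carbons C5, C8 and C7, and at them O6-C9 forms, O2-C9 breaks, C7-C8 and C5-O2 rise to double bonds, and O6-C7 and C8-C5 drop to single bonds. Signs aside, the labelled atoms bear 0.12 e more charge at the transition state than at the reactant end of the path. In every 100 steps computed alike whose labelled atoms bear over 0.10 e more charge, signs aside, at the transition state, acetonitrile in the conductor-like model lowers the barrier in 62, raises it in 17 and leaves it about the same in 21: this step belongs to the 21 with about the same barrier; in SMD acetonitrile leaves this step's barrier about the same.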